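`[H]/[C-:3]=[O+:8]\C(N)=C\N.C#[CH:2]`

Four bonds to settle. C3-H2 is a new bond, and so is C3-C2. C2-H2 breaks. C3-O8 drops to a single bond.

Now the structures. In `[H]/[C-:3]=[O+:8]\C(N)=C\N`, C3 carries one hydrogen and a formal negative charge, and O8 carries a formal positive charge. O8 is also bonded to a carbon that bears an amino group, and that carbon is double-bonded to a second carbon with its own amino group. The other molecule is `C#[CH:2]`, and C2 is one of its two carbons, with H2 on it. So H2 has to pass from C2 to C3, and C2 has to end up on C3 as well. The product is `C#[C:2][CH2:3][O:8]/C(N)=C/N`. There C3 is bonded to O8 and C2 and bears two hydrogens, the former H2 among them. The carbon-carbon triple bond is still there.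

The geometries come from B3LYP-D3(BJ)/def2-SVP in the gas phase: the saddle point and the minima on both sides were optimised there. At the saddle point, three of the four named atoms form a ring, C3, C2 and H2, and C3-O8 lies outside it.

Two things are open. How high is this barrier? And how far does the number differ from level to level?

I start with the level of the geometries. Unless something else is named, an energy here is an electronic energy at B3LYP-D3(BJ)/def2-SVP in the gas phase, and a barrier is counted from the separated molecules. The calculation finds a barrier in electronic energy above the separated molecules at B3LYP-D3(BJ)/def2-SVP in the gas phase that comes to 10.3 kcal/mol.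

Now the single points. The saddle point and the minima stay as they are, and only the energy is taken anew each time. I begin with the level that keeps the basis set. Its single point yields a barrier in electronic energy above the separated molecules at B3LYP/def2-SVP//B3LYP-D3(BJ)/def2-SVP in the gas phase that comes to 13.4 kcal/mol. What does that make the shift? Going from B3LYP-D3(BJ)/def2-SVP to B3LYP/def2-SVP//B3LYP-D3(BJ)/def2-SVP, in electronic energy in the gas phase, raises the barrier, counted from the separated molecules, by 3.1 kcal/mol.

Now another functional and another basis set. This single point brings a barrier in electronic energy above the separated molecules at M06-2X/def2-TZVP//B3LYP-D3(BJ)/def2-SVP in the gas phase that comes to 16.3 kcal/mol. And the shift? Going from B3LYP-D3(BJ)/def2-SVP to M06-2X/def2-TZVP//B3LYP-D3(BJ)/def2-SVP, in electronic energy in the gas phase, raises the barrier, counted from the separated molecules, by 6.0 kcal/mol.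

One level remains, with that same basis set. For it I get a barrier in electronic energy above the separated molecules at ωB97M-V/def2-TZVP//B3LYP-D3(BJ)/def2-SVP in the gas phase that comes to 16.2 kcal/mol. I close with its shift against the level of the geometries. Going from B3LYP-D3(BJ)/def2-SVP to ωB97M-V/def2-TZVP//B3LYP-D3(BJ)/def2-SVP, in electronic energy in the gas phase, raises the barrier, counted from the separated molecules, by 5.9 kcal/mol.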